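How high is the barrier when this amide turns about its central bond? Before any result, look at the molecule with me.

`c1([n:5][c:1]([C:9]([NH:2][c:6]2c(cccc2)S(N)(=O)=[O:4])=[O:7])[c:3](s1)C(C)C)N1CCN(CC1)C`

A thiazole ring carries an isopropyl group on C3, a methylpiperazine ring on the carbon between sulfur and N5, and the carbonyl carbon C9 on C1. Carbon C9 holds O7 and N2, and N2 holds H2 and a benzene ring at C6. The ring carbon beside C6 bears the sulfonamide group, to which O4 belongs. The moving part is C9-N2, the bond between the carbonyl carbon and the nitrogen. What happens here is a turn about the carbon-nitrogen bond in an N-aryl amide. Which groups trade places? The side of O7 is held by H2 at the start and by C6 at the end. Both geometries and energies stem from OrbMol v2 (a neural network potential).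

A forecaster was given a note on the starting form, the drawing and the kind of step, and no number. The forecaster reasoned that C9-N2 was a partial double bond, and that turning it broke the overlap between the N2 lone pair and the carbonyl. It judged the start the unusual arrangement of a secondary amide, with H2 beside O7 and the aryl ring forced out of plane by the thiazole. The end form looked ordinary to it: H2 could reach N5 in a tight contact and O4 on the ortho group as well, while the aryl ring lay almost flat with the amide, which made the step clearly downhill, even if a sulfonamide hydrogen repaid the start a little through O7 or N5. For the climb it took a secondary anilide as its model, reasoning that the aryl ring competed for the lone pair and that the thiazole conjugated with the carbonyl, both cheapening the turn compared with an alkyl amide. Setting out from the high side, with contacts lost along the way, it settled on a climb well under the anilide figure. Finally it pictured the axis at the saddle point stretched, its double character gone.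

What did the calculation find? The zero is the starting form, in gas-phase electronic energy. The turn costs a barrier of 9.7 kcal/mol. The barrier rests on a single initial conformer. The step ends 7.2 kcal/mol below its start, which leaves a barrier of 16.9 kcal/mol for the way back. The guess for the barrier, 12.0 kcal/mol, turned out 2.3 kcal/mol too high. The guess for end minus start, -7.0 kcal/mol, turned out 0.2 kcal/mol too high. OrbMol v2 imitates ωB97M-V with def2-TZVPD.

How does the axis respond? C9-N2 is 1.38 Å at the start, 1.43 Å in the transition state and 1.35 Å at the end. The guess for the axis at the saddle point, 1.44 Å, was 0.01 Å too long. What of the other bonds at the carbonyl carbon? C9-O7 is 1.22 Å at the transition state, against 1.22 Å at the start and 1.23 Å at the end, and C9-C1 is 1.49 Å at the start, 1.47 Å in the transition state and 1.48 Å at the end. And the shape at the nitrogen? The angle sum at N2 is 348° at the start, about 340° in the transition state and 360° at the end. How far does the turn carry the groups? At the start the torsion O7-C9-N2-H2 is about 0°, at the transition state 70°, at the end about -175°. At the transition state the torsion angle O7-C9-N2-C6 comes to -59°; it is about -140° at the start and about 5° at the end. At the transition state H2 and C6 straddle the carbonyl plane and lean toward O7. What happens to the contacts? The distance H2···N5 runs from 4.0 Å at the start to 3.4 Å at the transition state and to 2.2 Å at the end, and H2···O4 is 2.1 Å at the start, 2.0 Å at the saddle point and 3.3 Å at the end. The guess that H2 would also reach O4 in the end form did not hold. Do the rings stay still? A turn about C1-C9 comes with the motion, and a turn about N2-C6 comes with the motion. The twist about C1-C9 (zero when flat) moves from about 45° through about 0° in the transition state to about 10°. Only one of the two paths over the top was calculated.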